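Trust nothing here that cannot be read off the structures, so start with the drawing: `O=[C:5]=[C:1](F)F.FC(F)(F)[C:8]#[CH:9]>>O=[C:5]1[C:1](F)(F)[C:8](C(F)(F)F)=[CH:9]1`. C1 carries two fluorine atoms and stands doubly bonded to C5, and C5 carries the oxygen atom. In the other partner C8 carries the trifluoromethyl group and C9 carries the hydrogen atom, with a triple bond joining the two. The three fluorine atoms of that group sit on the carbon next to C8, two atoms away from C9. Check the labels on the right-hand side: C1 is now bonded to C8, and C5 to C9. The carbon bearing the trifluoromethyl group thus meets the carbon bearing two fluorine atoms, and the carbon bearing hydrogen meets the carbon bearing oxygen. C1-C8 forms, C5-C9 forms, and C1-C5 drops to a single bond. C8 and C9 stay joined, by a double bond as drawn. The molecule on the right is a four-membered ring, with the oxygen atom outside it.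

The step drawn here, read from left to right, is a [2+2] cycloaddition of a ketene with an alkyne to a cyclobutenone.

Energies and timing lie beyond the drawing, and a sceptic asks for both. For every figure that enters from here, barriers are counted from the complex of the two partners; unless something else is named they are given in electronic energy, in the gas phase, at B3LYP-D3(BJ)/def2-SVP. Likewise, bond orders are Wiberg bond orders in the IAO basis.

Where on the path does the transition state lie? The transition state comes at 16% of the stretch of the path in which the bonds change. And judged by the bonds themselves? Judged by how far the bond changes have come at the transition state, 23% on average (under 40% early, over 60% late), the transition state is early; the per cent of the stretch says where it lies on the way, which is another measure. How high does that transition state stand? The calculation gives a barrier in electronic energy above the complex of the two partners at B3LYP-D3(BJ)/def2-SVP in the gas phase that comes to 12.4 kcal/mol. Beside it stands a barrier in electronic energy above the complex of the two partners at ωB97M-V/def2-TZVP//B3LYP-D3(BJ)/def2-SVP in the gas phase that comes to 16.1 kcal/mol.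

Do C5-C9 and C1-C8 change together or one after the other? Along the path C1-C8 lags behind C5-C9. In figures, C5-C9 reaches half of its change at 21% of the stretch of the path in which the bonds change, and C1-C8 reaches half of its change at 61% of that stretch. The path runs in two stages through a single transition state, with no minimum between them.

What separates C5 from C9 at the next point worth checking, and C1 from C8? 25% into the stretch of the path in which the bonds change, the electronic energy at B3LYP-D3(BJ)/def2-SVP in the gas phase stands at 9.5 kcal/mol above the complex of the two partners; C1-C8 is 2.72 Å long (bond order 0.22), C5-C9 is 1.69 Å long (0.65).

C8 still carries the trifluoromethyl group, and C9 its hydrogen atom. How long is C1-C8 by the close of the stretch? 99% into that stretch the energy stands at -42.2 kcal/mol; C1-C8 is 1.68 Å long (bond order 0.86), C5-C9 is 1.50 Å long (0.99).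

At 99% of that stretch the path is not yet at its end: the energy there lies 27.1 kcal/mol above the minimum at the product end of the path. The step as drawn comes with a -69.3 kcal/mol reaction energy in electronic energy between the minima at the two ends of the path at B3LYP-D3(BJ)/def2-SVP in the gas phase.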